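Notes on this fork, starting from the drawings. The three-atom partner is `[N-:2]=[N+:8]=[O:9]`: N2 at one end, N8 in the middle, O9 at the other end, with the formal plus charge on N8 and the formal minus charge on N2. The other partner is the terminal alkyne `COc1cccc(C[C:4]#[CH:3])c1`. C3 carries a hydrogen and nothing else. C4 carries a methylene group, and that methylene links the triple bond to a benzene ring with a methoxy group in the meta position. The two ends of the three-atom partner differ and the two ends of the triple bond differ, so there are two ways of closing a ring.

One way is the substituted carbon at oxygen path, `[N-:2]=[N+:8]=[O:9].COc1cccc(C[C:4]#[CH:3])c1>>COc1cccc(C[c:4]2[o:9][n:8][n:2][cH:3]2)c1`. Here O9-C4 forms and N2-C3 forms. The product is `COc1cccc(C[c:4]2[cH:3][n:2][n:8][o:9]2)c1`, with O9 bonded to N8 and C4, N2 bonded to N8 and C3, and the methylene on the ring carbon next to oxygen. The other way is the substituted carbon at nitrogen path, `[N-:2]=[N+:8]=[O:9].COc1cccc(C[C:4]#[CH:3])c1>>COc1cccc(C[c:4]2[n:2][n:8][o:9][cH:3]2)c1`. Here O9-C3 forms and N2-C4 forms. Its product is `COc1cccc(C[c:4]2[cH:3][o:9][n:8][n:2]2)c1`, with O9 bonded to N8 and C3, N2 bonded to N8 and C4, and the methylene on the ring carbon next to nitrogen. Each product ring has five atoms. At the transition state of each path the reacting atoms form a ring of five atoms.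

The forecaster reasoned that N2 would be the electrophilic end of the three-atom partner and O9 the less reactive end. It reasoned that the larger lobe of the filled alkyne orbital would sit on C3. The forecaster argued that C4 would tolerate cationic character in the transition state. The forecaster judged that N2 to C3 with O9 to C4 would be the best-matched pairing. The forecaster expected that the substituted carbon at oxygen path would have the lower barrier.

Unless something else is named, barriers are counted from the separated molecules and given in electronic energy, in the gas phase, at ωB97M-V/def2-TZVP//B3LYP-D3(BJ)/def2-SVP. The blind forecast that the substituted carbon at oxygen path would have the lower barrier does not hold: the barrier in electronic energy above the separated molecules at ωB97M-V/def2-TZVP//B3LYP-D3(BJ)/def2-SVP in the gas phase on the substituted carbon at oxygen path, 28.1 kcal/mol, and that on the substituted carbon at nitrogen path, 28.8 kcal/mol, are about the same.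

Now the transition states, path by path, and how far the new ring bonds have come. By bond order is meant the Wiberg bond order in the IAO basis, at B3LYP-D3(BJ)/def2-SVP. Take the substituted carbon at oxygen path, with its new bonds O9-C4 and N2-C3: O9-C4 has covered 22% of the way to its product bond order at the transition state of the substituted carbon at oxygen path, and N2-C3 has covered 31% of the way to its product bond order. On average the two forming bonds stand at 26% of their change in bond order.

On the other path the new ring bonds are O9-C3 and N2-C4. O9-C3 has covered 25% of the way to its product bond order at the transition state of the substituted carbon at nitrogen path, and N2-C4 has covered 30% of the way to its product bond order. On average the two forming bonds stand at 27% of their change in bond order.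

Back to the energies of the two saddle points: the barrier in electronic energy above the separated molecules at ωB97M-V/def2-TZVP//B3LYP-D3(BJ)/def2-SVP in the gas phase of the substituted carbon at nitrogen path and that of the substituted carbon at oxygen path lie 0.7 kcal/mol apart, which counts as about the same. The substituted carbon at oxygen path and the substituted carbon at nitrogen path lie too close to name a winner.

What, then, can be said about the two transition states side by side? Start with the forming bonds: the mean share of their change in bond order that the two forming bonds have made at the transition state of the substituted carbon at oxygen path, 26%, and that at the transition state of the substituted carbon at nitrogen path, 27%, are about the same. The next measure to compare is the synchronicity. The synchronicity at the transition state of the substituted carbon at nitrogen path, 0.91, is larger than that at the transition state of the substituted carbon at oxygen path, 0.82. As for where the two saddle points stand along their paths, the transition state is early in both paths.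

The same two saddle points also have barriers at the level of the geometries: the barrier in electronic energy above the separated molecules at B3LYP-D3(BJ)/def2-SVP in the gas phase on the substituted carbon at oxygen path, 22.7 kcal/mol, and that on the substituted carbon at nitrogen path, 23.6 kcal/mol, are about the same. Past the transition states lie the two products. The reaction energy in electronic energy between the separate, relaxed molecules of the two sides at ωB97M-V/def2-TZVP//B3LYP-D3(BJ)/def2-SVP in the gas phase on the substituted carbon at oxygen path, -47.4 kcal/mol, is lower than that on the substituted carbon at nitrogen path, -45.6 kcal/mol.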